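Student: Here is my step, `C[Se@:2]([CH2:9][C:7](C1CCCC1)=[CH2:6])=[O:1]>>C[Se:2][O:1][CH2:6][C:7](C1CCCC1)=[CH2:9]`. What happens to the bonds from left to right, and how high is the climb?

Tutor: Let us take it slowly, and start with the bonds that have to be made and broken. C6-O1 forms and C9-Se2 breaks. Now read both sides with the labels in hand. On the left, O1 is double-bonded to Se2, and Se2 also carries a methyl group and the methylene carbon C9. C9 is joined to C7, and C7 carries the cyclopentyl group and a double bond to the methylene end C6. On the right, O1 stands between Se2 and C6, and the double bond runs from C7 to C9. So C6-C7 drops to a single bond, C7-C9 rises to a double bond, and Se2-O1 drops to a single bond. The methyl group stays on Se2 and the cyclopentyl group stays on C7. Notice that C6 and C9 trade places: each is a methylene carbon, and the labels are the only way to tell them apart on the two sides. O1 and C6 are the two ends of a chain of five atoms: O1, Se2, C9, C7, C6.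

The step drawn here, read from left to right, is a [2,3]-sigmatropic rearrangement of an allylic sulfoxide or selenoxide (the Mislow-Evans type).

Now we can turn to the calculation, and two conventions come ahead of its numbers. The level is B3LYP-D3(BJ)/def2-SVP in the gas phase, the energies are given in electronic energy and a barrier is counted from the minimum at the reactant end of the path, unless something else is named. Charges are IAO charges and bond orders are Wiberg bond orders in the IAO basis.

Take C6-O1 and C9-Se2, the two bonds named at the start, and see where they stand. 3% into the stretch of the path in which the bonds change, the electronic energy at B3LYP-D3(BJ)/def2-SVP in the gas phase stands at 2.5 kcal/mol above the minimum at the reactant end of the path; C6-O1 is 2.75 Å long (bond order 0.05), C9-Se2 is 2.11 Å long (0.73).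

Where on this stretch does the transition state lie? The transition state is reached at 50% of the stretch of the path in which the bonds change.

Does that make the transition state early, central or late? Early or late is judged here by the bond orders: on average the two forming and breaking bonds have come 41% of their way at the transition state (early under 40%, late over 60%), which makes it central; the place on the way, in per cent of the stretch, is a second measure.

How high does it stand? The climb comes out as a 9.8 kcal/mol barrier in electronic energy above the minimum at the reactant end of the path at B3LYP-D3(BJ)/def2-SVP in the gas phase. Beside it stands a 17.6 kcal/mol barrier in electronic energy above the minimum at the reactant end of the path at ωB97M-V/def2-TZVP//B3LYP-D3(BJ)/def2-SVP in the gas phase.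

Now go past the transition state and look again at C6-O1 and C9-Se2. 74% into the stretch of the path in which the bonds change, the electronic energy at B3LYP-D3(BJ)/def2-SVP in the gas phase stands at 4.1 kcal/mol above the minimum at the reactant end of the path; C6-O1 is 1.76 Å long (bond order 0.67), C9-Se2 is 2.69 Å long (0.18).

From the point at 74% of that stretch the energy has 22.6 kcal/mol yet to fall to the minimum at the product end of the path. The step as a whole comes to a -18.5 kcal/mol reaction energy in electronic energy between the minima at the two ends of the path at B3LYP-D3(BJ)/def2-SVP in the gas phase.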